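Here is the molecule: `[OH:2][C@@H]1C(C)(C)Oc2[c:7]([C@@H:3]1[N:1]([C:8]([CH3:6])=[O:4])[CH3:5])cc(C#N)cc2`. Start at the ring carbon carrying two methyl groups. One neighbour is the ring oxygen, which leads onto a benzene ring bearing a cyano group. Follow that aromatic ring round to C7, the fused carbon, and step off it to C3, the ring carbon that holds the nitrogen. Beside C3 sits the ring carbon with the hydroxyl group, whose hydrogen is H2. Then comes N1, which carries the methyl C5 and the acetyl carbon C8, and C8 in turn holds O4 and the methyl C6. The bond that moves is C8-N1.

What happens here is a turn about the bond from carbon to nitrogen in a tertiary amide. The nitrogen end brings C3 and C5 to this axis, and the carbon end brings O4 and C6. Two atoms to keep an eye on are H2 and O4, which sit on neighbouring branches. Both energies and geometries rest on a neural network potential, OrbMol v2.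

Questions before reading on. Which group ends up beside O4? Does the nitrogen stay planar at the top? Does the hydroxyl keep its contact with O4? Does the neighbouring bond N1-C3 join in? What does the climb cost?

Now the shape, one torsion at a time. C3 and C5 trade places: C3 is on the side of O4 in the form it leaves, C5 in the form it reaches. In the form it leaves the torsion O4-C8-N1-C5 is about 175°, at the saddle point 72°, in the form it reaches about 5°. The dihedral angle O4-C8-N1-C3 reads -67° in the transition state, against about -5° in the form it leaves and about 165° in the form it reaches. At the saddle point C3 and C5 straddle the carbonyl plane and lean toward O4.

Then the bonds around the axis. C8-N1 runs from 1.35 Å in the form it leaves to 1.43 Å in the transition structure and to 1.38 Å in the form it reaches. The total of the bond angles around N1 is 360° in the form it leaves, about 345° in the transition state and 358° in the form it reaches. At the transition state C8-O4 reads 1.21 Å; it is 1.23 Å in the form it leaves and 1.22 Å in the form it reaches. C8-C6 passes from 1.51 Å in the form it leaves to 1.50 Å in the transition structure and to 1.51 Å in the form it reaches. A note to keep beside these lengths comes next. The potential aims to copy ωB97M-V in def2-TZVPD.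

Now the hydroxyl. At the saddle point H2···O4 measures 1.9 Å; it is 1.9 Å in the form it leaves and 4.1 Å in the form it reaches. N1-C3 turns as well on the way: the dihedral angle C8-N1-C3-C7 passes from about -60° through -74° at the transition state to about -20°.

Finally the energies. The measure is gas-phase electronic energy, from the starting minimum. The turn has to cross a barrier of 14.8 kcal/mol. The path was traced from a single initial conformer. The second minimum sits 6.4 kcal/mol above the first, and from there the molecule faces a barrier of 8.4 kcal/mol for the way back. One caveat goes at the bottom of the page. Only one of the two ways over the top was calculated.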